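`Br[C:6]#[N+:3][O-:5].COC(=O)[C:1]1=[CH:9]CCC1=O>>COC(=O)[C@@:1]12C(=O)CC[C@@H:9]1[O:5][N:3]=[C:6]2Br`

`Br[C:6]#[N+:3][O-:5].C[C:1]1=[CH:9]CCC1=O>>C[C@@:1]12C(=O)CC[C@@H:9]1[O:5][N:3]=[C:6]2Br`

The two reactions drawn here belong to one class: read from left to right, each is a 1,3-dipolar cycloaddition of a nitrile oxide to an alkene.

Both reactions share the same nitrile oxide, bromonitrile oxide, a chain in which C6 carries bromine and is triply bonded to N3, and N3, with a positive formal charge, is bonded to O5, with a negative one. Both alkenes are five-membered ring ketones: the ring double bond C1-C9 stands next to the ketone carbonyl, with C1 bonded to the carbonyl carbon and C9 bearing one hydrogen. In both reactions two bonds form, C6-C1 and O5-C9, and no bond breaks. C1-C9 drops to a single bond, and C6-N3 drops from a triple to a double bond. The one group that is changed stands on C1: the methoxycarbonyl member carries a methoxycarbonyl group there, the methyl member a methyl group. This group sits directly on a reacting atom, one end of the new bond C6-C1. Each product is bicyclic: a new ring of five atoms, C1, C9, O5, N3 and C6, with bromine on C6, is fused to the cyclopentanone ring through C1-C9. In it, C1 is a quaternary carbon bonded to four carbons, and C9 keeps its hydrogen and bears O5.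

The barriers are given in electronic energy, in the gas phase; both members' barriers are counted from the separated molecules; at 1.0 kcal/mol or less a gap counts as too close to call; the energies at both levels rest on the geometries optimised at B3LYP-D3(BJ)/def2-SVP.

At M06-2X/def2-TZVP, the methoxycarbonyl member has a barrier of 10.7 kcal/mol and the methyl member one of 13.4 kcal/mol, a gap of 2.7 kcal/mol with the methoxycarbonyl member as the lower.

The methoxycarbonyl member's barrier stands at 7.0 kcal/mol and the methyl member's at 9.9 kcal/mol at ωB97M-V/def2-TZVP: the two lie 2.9 kcal/mol apart, and the methoxycarbonyl member has the lower barrier.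

Going from M06-2X/def2-TZVP to ωB97M-V/def2-TZVP, the barrier of the methoxycarbonyl member moves by -3.7 kcal/mol, that of the methyl member by -3.5 kcal/mol; taken as the methyl member's barrier less the methoxycarbonyl member's, the gap is +2.7 kcal/mol at M06-2X/def2-TZVP and +2.9 kcal/mol at ωB97M-V/def2-TZVP, a move of 0.2 kcal/mol.

With 865 pairs of 961 reactions of this class counted, a single barrier moves by a median of 3.1 kcal/mol, the gap of a pair by a median of 0.2 kcal/mol, signs left aside; eight of ten gaps stay within 0.6 kcal/mol; the order that is called at M06-2X/def2-TZVP, in 479 pairs, stands at ωB97M-V/def2-TZVP in 462, is turned round in none and is too close to call in 17; this pair is among those counted.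

With a further pair of the class in view, what the gap is at M06-2X/def2-TZVP serves as the estimate at ωB97M-V/def2-TZVP, and eight of ten stay within 0.6 kcal/mol of that; a single barrier is another matter: its median move, 3.1 kcal/mol, is at least twice the gap's, 0.2 kcal/mol; none of these numbers says how accurate either level is.

The gap of this pair moves by 0.2 kcal/mol, which lies within the 0.6 kcal/mol that covers eight cases of ten; the order of the two holds, with the methoxycarbonyl member the lower at M06-2X/def2-TZVP as at ωB97M-V/def2-TZVP.

How often such an estimate holds was counted on some computed cases of the class; for further cases it may hold less often.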